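The forecaster had the drawn structures of the two molecules, the bonds that change, the level of theory and the medium, and it had no computed number at all. The reaction in front of it was this: `COC(=O)C[N+:6](=[CH2:5])[O-:1].CNC(=O)[CH:2]=[CH2:3]>>CNC(=O)[C@@H:2]1[CH2:5][N:6](CC(=O)OC)[O:1][CH2:3]1`. As drawn, from left to right, this step is a 1,3-dipolar cycloaddition of a nitrone to an alkene. Partner A is `[CH2:5]=[N+:6]([O-:1])CC(=O)OC`, which bears O1, C5 and N6, and partner B is `[CH2:3]=[CH:2]C(=O)NC`, which bears C2 and C3.

The drawing is easy to follow. C5, the carbon end of partner A, joins C2, the alkene carbon that carries the amide group. O1 joins C3, the terminal methylene of the alkene. Two bonds form, C5-C2 and O1-C3, and the product is a ring of five atoms: C2, C5, N6, O1 and C3. C5-N6 and C2-C3 each drop to a single bond. The amide stays on C2, the ester side chain stays on N6, and the plus and minus charges of the drawn partner A are gone from the product.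

The forecaster reasoned that the amide group would make the alkene electron-poor. It reasoned that the filled orbital of partner A would then pair with the empty orbital of partner B. The forecaster expected the largest coefficient of that empty orbital to sit on C3. It expected O1-C3 to be the shorter new bond at the transition state, and it expected C5-C2 to be the longer one. The forecaster thought both bonds should still be long at that point, and it expected an early transition state. The forecaster thought a small group on nitrogen should ease the reaction, and it guessed a figure for the barrier above the complex of the two partners.

Now the calculation. The path has a single stage. It runs through an endo transition state with a ring of five reacting atoms, and with the amide carbonyl group s-cis to the C2-C3 double bond.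

For the new carbon-carbon bond, the optimised transition state has a C5-C2 distance of 2.24 Å at the transition state. The forecast of 2.30 Å for C5-C2 turned out 0.06 Å too long, which counts as a hit. On the oxygen side, the same structure has an O1-C3 distance of 1.99 Å. The forecast of 2.15 Å for O1-C3 turned out 0.16 Å too long. For scale, the finished ring has a C5-C2 distance of 1.56 Å at the product end of the path and an O1-C3 distance of 1.44 Å.

How far have the bonds come at that point? By bond order is meant the Wiberg bond order in the IAO basis, by charge the IAO charge, at B3LYP-D3(BJ)/def2-SVP. The calculation has C5-C2 with a bond order of 0.34 at the transition state and O1-C3 with a bond order of 0.43. Among the bonds already present, the same structure shows C5-N6 with a bond order of 1.41, C2-C3 with a bond order of 1.46 and N6-O1 with a bond order of 1.19. C5-C2 stands at 35% of its change in bond order, and O1-C3 stands at 42% of its change in bond order. On average the two forming bonds stand at 39% of their change in bond order. The blind forecast that the transition state would be early holds: this is an early transition state.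

That leaves the energy of the step. Here the level is ωB97M-V/def2-TZVP//B3LYP-D3(BJ)/def2-SVP in the gas phase, energies are told in electronic energy and a barrier is measured from the complex of the two partners, save where something else is named. Bending the two partners into shape comes at a price, and the electronic distortion energy of partner A at B3LYP-D3(BJ)/def2-SVP in the gas phase, 14.4 kcal/mol, is larger than that of partner B, 8.8 kcal/mol. Set against that price is an electronic interaction energy of -25.0 kcal/mol between the two distorted partners at the transition state at B3LYP-D3(BJ)/def2-SVP in the gas phase. For the whole step the calculation has a reaction energy of -28.2 kcal/mol at ωB97M-V/def2-TZVP//B3LYP-D3(BJ)/def2-SVP in the gas phase, in electronic energy, between the minima at the two ends of the path.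

Last comes the height of the climb. On the geometries optimised at B3LYP-D3(BJ)/def2-SVP, the saddle point's and those of the minima on both sides, the barrier in electronic energy above the complex of the two partners in the gas phase comes to 10.9 kcal/mol at B3LYP-D3(BJ)/def2-SVP, 12.8 kcal/mol at B3LYP-D3(BJ)/def2-TZVP, 13.7 kcal/mol at M06-2X/6-311+G(d,p), 8.1 kcal/mol at PBE0-D3(BJ)/def2-SVP and 13.5 kcal/mol at ωB97M-V/def2-TZVP. The blind forecast of 13.5 kcal/mol for the barrier in electronic energy above the complex of the two partners at ωB97M-V/def2-TZVP//B3LYP-D3(BJ)/def2-SVP in the gas phase turned out exactly right, which counts as a hit.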